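The first thought on seeing `CC(C)(C)[C:5]1=[C:9](Cl)[CH2:3][C:8](=[O:4])[CH2:1]1>>CC(C)(C)[C:5]([C:9](Cl)=[CH2:3])=[CH2:1].[C-:8]#[O+:4]` goes to the carbonyl group of the ring. Its carbon C8 is bonded to the two methylene carbons C1 and C3, and its oxygen is O4. The ring as drawn has five atoms and holds one double bond. The other two ring atoms, C5 and C9, carry that double bond; C5 bears a tert-butyl group and C9 bears a chlorine. The step drawn here, read from left to right, is a cheletropic loss of carbon monoxide from a cyclic ketone to a diene. Read off the drawing, C3-C8 and C1-C8 break, and C8 departs with O4 as `[C-]#[O+]`. C3-C9 and C5-C1 each rise to a double bond, and C9-C5 drops to a single bond. The open chain that remains is `C=C(Cl)C(=C)C(C)(C)C`.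

From these structures the forecaster reasoned that the two bonds to C8 would go in one concerted event. The forecaster argued that breaking two carbon-carbon bonds while the pi system reorganizes would be the main cost of the step. The forecaster judged that substituents on the alkene carbons would act only indirectly on the breaking bonds. The forecaster thought that the chlorine on C9 would draw electron density away and give no help to the loss of carbon monoxide. Weak donation from the tert-butyl group on C5 was thought to offset it. The forecaster concluded that the two effects would roughly cancel in the barrier. The forecaster reasoned that a stable carbon monoxide and a conjugated diene would bring the two ends of the path close in energy, and that this should keep the transition state midway. For the lengths, the forecaster argued that C1 beside the tert-butyl group would gain from flattening toward a terminal alkene. It expected C1-C8 on that side to stretch further than C3-C8 on the chlorine side.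

The first number to ask for is the height of the climb. What follows is electronic energy at ωB97M-V/def2-TZVP on geometries from B3LYP-D3(BJ)/def2-SVP in the gas phase wherever nothing else is named, with each barrier counted from the minimum at the reactant end of the path. For this ring the calculation gives a 59.8 kcal/mol barrier in electronic energy above the minimum at the reactant end of the path at ωB97M-V/def2-TZVP//B3LYP-D3(BJ)/def2-SVP in the gas phase. The blind forecast of 47.0 kcal/mol for the barrier in electronic energy above the minimum at the reactant end of the path at ωB97M-V/def2-TZVP//B3LYP-D3(BJ)/def2-SVP in the gas phase lies 12.8 kcal/mol under the calculated value. The second energy of the step is a reaction energy of 25.8 kcal/mol in electronic energy between the minima at the two ends of the path at ωB97M-V/def2-TZVP//B3LYP-D3(BJ)/def2-SVP in the gas phase. In electronic energy at this level, the step runs further uphill than the forecaster's guess that the two ends would lie close.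

The question now turns to the geometry of the two bonds that leave C8. In the optimised ring the starting values are a C3-C8 distance of 1.53 Å at the reactant end of the path and a C1-C8 distance of 1.53 Å. On the chlorine side the stretched bond stands at a C3-C8 distance of 2.13 Å at the transition state. The forecast of 2.14 Å for C3-C8 is 0.01 Å longer than the calculated value and counts as a hit. On the tert-butyl side the structure has a C1-C8 distance of 2.11 Å. The forecast of 2.28 Å for C1-C8 is 0.17 Å longer than the calculated value. Set side by side, C3-C8 at the transition state, 2.13 Å, and C1-C8, 2.11 Å, are about the same.

Lengths speak only to the two departing bonds, and the other bonds of the step need a second measure. The bond orders are of Wiberg's kind, in the IAO basis and the charges are IAO charges, at B3LYP-D3(BJ)/def2-SVP. The two bonds to C8 carry a bond order of 0.40 for C3-C8 at the transition state and a bond order of 0.41 for C1-C8. Around the carbon chain the calculation has a bond order of 1.42 for C3-C9, a bond order of 1.40 for C5-C1 and a bond order of 1.35 for C9-C5. The departing unit shows a bond order of 2.25 for C8-O4.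

The charges on the carbons of the breaking bonds can be read in pairs. C8 carries 0.40 e on C8 at the reactant end of the path and then 0.21 e on C8 at the transition state. C3 carries -0.31 e on C3 at the reactant end of the path and then -0.28 e on C3 at the transition state. C1 carries -0.30 e on C1 at the reactant end of the path and then -0.26 e on C1 at the transition state.

How far the two breaking bonds have come can be put in terms of bond order. C3-C8 has covered 59% of the way to its product bond order, and C1-C8 has covered 58% of the way to its product bond order. On average the two breaking bonds stand at 58% of their change in bond order. At the transition state, C3-C8 and C1-C8 are about equally far along. The measure of balance between them is a synchronicity of 0.99 at the transition state. Along the path C3-C8 and C1-C8 change together. The path runs in one stage.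

That leaves the position of the saddle point on the path. The blind forecast that the transition state would be central holds: the transition state is central.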